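`C[CH:5]=[N+:2]=[N-:1].CC(=O)C1=CC(=O)[CH:4]=[CH:9]C1=O`

Five reacting atoms, N1, N2, C5, C9 and C4, make up the ring of the transition state in the reaction `C[CH:5]=[N+:2]=[N-:1].CC(=O)C1=CC(=O)[CH:4]=[CH:9]C1=O>>CC(=O)C1=CC(=O)[C@H:4]2[N:1]=[N:2][C@@H:5](C)[C@H:9]2C1=O`. As drawn, from left to right, this step is a 1,3-dipolar cycloaddition of a diazo compound to an alkene.

The diazo compound is diazoethane, `C[CH:5]=[N+:2]=[N-:1]`. Its reacting chain runs C5, N2, N1: C5 carries a methyl group and one hydrogen and is joined by a double bond to N2, which is joined by a double bond to the terminal N1. As drawn, N2 bears the formal positive charge and N1 the formal negative charge. The alkene is a quinone, `CC(=O)C1=CC(=O)[CH:4]=[CH:9]C1=O`, a six-membered ring with two ring carbonyl groups. C4 and C9 are the two carbons of its unsubstituted carbon-carbon double bond, and each carries one hydrogen. The ring holds a second carbon-carbon double bond, between the ring carbon that carries the acetyl group and a ring carbon that carries a hydrogen. Each of C4 and C9 is bonded directly to a ring carbonyl carbon, and these two carbonyl groups differ in their neighbours. The carbonyl carbon beside C9 is bonded to the acetyl-bearing ring carbon, whereas the carbonyl carbon beside C4 is bonded to the hydrogen-bearing carbon of that second double bond. The acetyl-bearing carbon thus stands two ring bonds from C9 and three from C4.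

Two bonds form in this step. C5-C9 joins the diazo carbon to one alkene carbon, and N1-C4 joins the terminal nitrogen to the other. C5-N2 drops to a single bond, and C9-C4 drops to a single bond. As drawn, N2-N1 is a double bond on both sides of the reaction, and the formal charges on N1 and N2 are gone from the product, `CC(=O)C1=CC(=O)[C@H:4]2[N:1]=[N:2][C@@H:5](C)[C@H:9]2C1=O`. There the new ring shares C9-C4 with the six-membered ring of the quinone. C4 is now bonded to N1, C9, a carbonyl carbon and one hydrogen. C9 is bonded to C5, C4, the other carbonyl carbon and one hydrogen. C5 is bonded to N2, C9, the methyl group and one hydrogen. The product is drawn with defined stereocentres at C4, C5 and C9. The acetyl group, both ring carbonyl groups and the second carbon-carbon double bond of the ring remain as they were drawn in the quinone.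

At B3LYP-D3(BJ)/def2-SVP in the gas phase: electronic energies, counted from the complex of the two partners; a bond's progress is the share made of its change in Wiberg bond order between the path's two ends. This step's barrier is 12.2 kcal/mol and its reaction energy -16.3 kcal/mol. At the saddle point C5-C9 measures 2.18 Å (bond order 0.38) and N1-C4 measures 2.28 Å (bond order 0.28). At the saddle point the two forming bonds have come 35% of their way on the mean; its class, 657 steps computed alike, has a median of 34%, with eight of ten from 27% to 39%: this step lies inside that span. Halved at the median of their reaction energies, -23.3 kcal/mol, these steps show a median of 32% at the saddle points of the more downhill half and of 37% in the other half: in this class the bonds have come less far at the saddle points of the more downhill steps; this step is of the less downhill half. From class to class: of the 87 classes computed alike, the third whose median reaction energies are the most downhill (-107.9 kcal/mol to -31.5 kcal/mol) has its classes' saddle points at a median of 27%, the middle third 39%, the third at the uphill end (-9.5 kcal/mol to +39.7 kcal/mol) 51%; this step's class, at -23.3 kcal/mol, is of the middle third; for related steps textbooks know this direction, the more downhill the earlier the saddle point, as the Hammond postulate. Eight of ten or more of the steps of this step's class keep within 7 points of its median; allow for as much on a next step of the class; less far the more downhill that next step is. B3LYP-D3(BJ)/def2-SVP puts this step's reaction energy too high: on the same geometries ωB97M-V/def2-TZVP gives -26.4 kcal/mol. At ωB97M-V/def2-TZVP the median reaction energy for this step's class would be about -31 kcal/mol in place of -23.3 kcal/mol.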